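The forecaster thought first about which end of each molecule should bond to which. The step as drawn is `C/[N+:6]([CH2-:8])=[CH:9]/[C:5](C)=O.C[C:7](C=O)=[CH2:2]>>C[N:6]1[CH2:8][C@@:7](C)(C=O)[CH2:2][C@H:9]1[C:5](C)=O`. As drawn, from left to right, this step is a 1,3-dipolar cycloaddition of an azomethine ylide to an alkene. Partner A is `[CH2-:8]/[N+:6](C)=[CH:9]\[C:5](C)=O`, which bears C5, N6, C8 and C9, and partner B is `[CH2:2]=[C:7](C)C=O`, which bears C2 and C7.

What can be read off the drawing? C9 bears the acetyl group, whose carbonyl carbon is C5, and C8 is a bare methylene end. N6 stands between them and carries a methyl group. As drawn, N6 has the positive charge and C8 the negative one. C7 carries a methyl group and the formyl group, and C2 is the terminal methylene of the double bond. Two bonds form, C9-C2 and C8-C7. The drawn product has a five-membered ring that holds one nitrogen. C7 ends up bonded to four carbons.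

Which bond should run ahead? The forecaster reasoned that the acetyl group would spread the charge of partner A and stabilise C9. It thought that C8 would then be the more electron-rich end. The forecaster expected C2 to be the electrophilic site of the conjugated aldehyde, and it judged bond formation there easy. C9-C2 should therefore be the shorter distance at the transition state. The forecaster expected C8-C7 to lag, because C7 would have to carry the methyl group and the formyl group as it became quaternary.

How high should the barrier be? The forecaster reasoned that a reactive partner A meeting an activated partner B should keep the intrinsic barrier down. It reasoned that forming the quaternary centre should add to it.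

And where on the path should the saddle point lie? The forecaster concluded that one long bond and a strongly exothermic ring closure should make the transition state early.

How far apart do the reacting carbons stand at the saddle point? The optimised structure has C9-C2 at 2.27 Å at the transition state. The forecast of 2.20 Å for C9-C2 came out 0.07 Å too short, which counts as a hit. On the other side of partner A the calculation places C8-C7 at 2.36 Å. The forecast of 2.55 Å for C8-C7 came out 0.19 Å too long.

How high is the climb to this structure? Unless something else is named, an energy here is an electronic energy at B3LYP-D3(BJ)/def2-TZVP on geometries from B3LYP-D3(BJ)/def2-SVP in the gas phase and a barrier is counted from the separated molecules. This step's numbers are for its exo transition state. In the calculation, with the saddle point and the minima on both sides kept as optimised at B3LYP-D3(BJ)/def2-SVP, the barrier in electronic energy above the separated molecules in the gas phase comes to 2.8 kcal/mol at M06-2X/def2-TZVP, 2.3 kcal/mol at ωB97X-D/6-311+G(d,p) and 2.8 kcal/mol at B3LYP-D3(BJ)/def2-TZVP. The blind forecast of 10.0 kcal/mol for the barrier in electronic energy above the separated molecules at B3LYP-D3(BJ)/def2-TZVP//B3LYP-D3(BJ)/def2-SVP in the gas phase came out 7.2 kcal/mol too high.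

What does that climb cost the partners, and what do they get back? Reshaping each molecule for the saddle point comes at a price. The electronic distortion energy of partner A at B3LYP-D3(BJ)/def2-SVP in the gas phase, 11.9 kcal/mol, is larger than that of partner B, 8.6 kcal/mol. Brought together in those shapes, the two partners then show an electronic interaction energy of -21.6 kcal/mol between the two distorted partners at the transition state at B3LYP-D3(BJ)/def2-SVP in the gas phase.

Which way does electron density travel between them? The frontier orbitals come in here. Partner A has the HOMO of partner A at -5.2 eV at B3LYP-D3(BJ)/def2-SVP and the LUMO of partner A at -1.3 eV at B3LYP-D3(BJ)/def2-SVP. Partner B has the HOMO of partner B at -7.1 eV at B3LYP-D3(BJ)/def2-SVP and the LUMO of partner B at -1.8 eV at B3LYP-D3(BJ)/def2-SVP. The gap from the HOMO of partner B to the LUMO of partner A at B3LYP-D3(BJ)/def2-SVP, 5.9 eV, is larger than the gap from the HOMO of partner A to the LUMO of partner B at B3LYP-D3(BJ)/def2-SVP, 3.4 eV. Charges are IAO charges and bond orders are Wiberg bond orders in the IAO basis, at B3LYP-D3(BJ)/def2-SVP. Partner A has given up 0.19 e of charge at the transition state, and partner B has taken up 0.19 e of charge at the transition state.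

Where does the path end? The whole step comes to a -40.2 kcal/mol reaction energy between the separate, relaxed molecules of the two sides, in electronic energy at B3LYP-D3(BJ)/def2-TZVP//B3LYP-D3(BJ)/def2-SVP in the gas phase. The new ring at that end has C9-C2 at 1.54 Å at the product end of the path and C8-C7 at 1.57 Å.

And how far along is the saddle point itself? Along the path the bonds change in one stage, and along the path C9-C2 and C8-C7 change together. In the optimised structure stand C9-C2 with a bond order of 0.35 at the transition state and C8-C7 with a bond order of 0.28. Beside them the same structure has C2-C7 with a bond order of 1.46, C9-C5 with a bond order of 1.11 and C8-N6 with a bond order of 1.39. C9-C2 has covered 34% of the way to its product bond order, and C8-C7 has covered 29% of the way to its product bond order. The structure also carries a synchronicity of 0.91 at the transition state. On average the two forming bonds stand at 31% of their change in bond order at the transition state. The blind forecast that the transition state would be early holds: the saddle point is early. For steps of this kind the more reliable ωB97M-V/def2-TZVP puts the reaction energy about 14 kcal/mol lower than B3LYP-D3(BJ)/def2-TZVP does, which would make it about -54 kcal/mol for this step.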